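`C[C@H:5]1[CH:7]=[C:8](c2c(F)c(F)c(F)c(F)c2F)[O:4]1>>C/[CH:5]=[CH:7]/[C:8](c1c(F)c(F)c(F)c(F)c1F)=[O:4]`

`CN(C)C(=O)[C:8]1=[CH:7][C@@H:5](C)[O:4]1>>CN(C)C(=O)[C:8](/[CH:7]=[CH:5]/C)=[O:4]`

The pair shown is made of two reactions of a single class: from left to right as drawn, a four-electron ring opening of a 2H-oxete each time.

The same four atoms carry the change in both reactions: O4, C5, C7 and C8. On the left-hand side of each reaction they make up a four-membered ring, with O4 bonded to both C5 and C8, a double bond between C7 and C8, and a methyl group on C5. On the right-hand side the ring is gone, and the four atoms form the open chain O4-C8-C7-C5, with the methyl group at the C5 end.

The O4-C5 bond breaks. O4 stays bonded to C8 alone, and O4-C8 rises to a double bond, a carbonyl. C8-C7 drops to a single bond. C7-C5 rises to a double bond, drawn trans, and the stereocentre drawn at C5 on the left-hand side is gone.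

One group is changed: the group on C8. In the pentafluorophenyl member it is a pentafluorophenyl ring, joined to C8 through a ring carbon. In the dimethylcarbamoyl member it is a dimethylcarbamoyl group, joined to C8 through its own carbonyl carbon, which bears the nitrogen with its two methyl groups. On the left-hand side this group stands directly on C8, a ring atom whose bonds change. On the right-hand side it stands on that same atom, now the carbon of the new carbonyl.

Lower means further towards the negative; at 1.0 kcal/mol or less apart, two reaction energies are too close to call; a reaction energy is, for both members, the difference between the reactant and the product, each at its lowest located minimum, left-hand side subtracted from right-hand side; the reaction energies compared come from the single level B3LYP-D3(BJ)/def2-SVP, for the gas phase; structures are not part of the comparison: reactants and products are those of B3LYP-D3(BJ)/def2-SVP, and so are the harmonic frequencies; the conditions behind a free energy are an ideal gas at 1 atm for each molecule, and 298.15 K.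

In electronic energy the pentafluorophenyl member shows a reaction energy of -24.8 kcal/mol, the dimethylcarbamoyl member one of -27.5 kcal/mol; the difference comes to 2.7 kcal/mol, and the lower value belongs to the dimethylcarbamoyl member.

The reaction energies in free energy are -26.1 kcal/mol (the pentafluorophenyl member) and -28.7 kcal/mol (the dimethylcarbamoyl member): a difference of 2.6 kcal/mol, and the dimethylcarbamoyl member lies lower.

On paper, the dimethylcarbamoyl member's reaction forwards and the pentafluorophenyl member's backwards add up to an exchange, whose energy is the dimethylcarbamoyl member's reaction energy less the pentafluorophenyl member's.

Between electronic energy and free energy the shifts in reaction energy are -1.3 kcal/mol for the pentafluorophenyl member, -1.2 kcal/mol for the dimethylcarbamoyl member; the difference reads -2.7 kcal/mol in electronic energy and -2.6 kcal/mol in free energy and so changes by 0.1 kcal/mol.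

For 368 pairs from 264 reactions of the class, 0.4 kcal/mol is the median size of a difference's change, 1.4 kcal/mol that of a reaction energy's shift; in eight pairs out of ten the change is 0.7 kcal/mol or less; ranking is possible in electronic energy for 303 pairs: in free energy the ranking comes out the same in 290, opposite in none, too close to call in 13; this pair was itself counted.

For a pair of the class that was not counted, no correction is applied: the difference in electronic energy is taken over in free energy, and eight times out of ten that misses by 0.7 kcal/mol or less; the lower member stays the lower in 290 of 303 pairs that can be ranked; for a single reaction energy the median shift is 1.4 kcal/mol, two times the difference's 0.4 kcal/mol or more; what is measured is the change of the kind of energy, not the error of the harmonic treatment.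

The rule, applied to this pair, misses by 0.1 kcal/mol, within the 0.7 kcal/mol allowed; in electronic energy as in free energy, the lower reaction energy belongs to the dimethylcarbamoyl member.

How often such an estimate holds was counted on some computed cases of the class; for further cases it may hold less often.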